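`FC(F)[CH2:4][OH:9].CC[N:5]=[C:7](C)C`

One group separates the two reactions: the substituent on N5, ethyl in `CCN=C(C)C` and pentafluorophenyl in `CC(C)=Nc1c(F)c(F)c(F)c(F)c1F`. Everything else is shared, including the partner `OCC(F)F`; the ethyl member is drawn as `FC(F)[CH2:4][OH:9].CC[N:5]=[C:7](C)C>>FC(F)[CH:4]=[O:9].CC[NH:5][CH:7](C)C` and the pentafluorophenyl member as `FC(F)[CH2:4][OH:9].C[C:7](C)=[N:5]c1c(F)c(F)c(F)c(F)c1F>>FC(F)[CH:4]=[O:9].C[CH:7](C)[NH:5]c1c(F)c(F)c(F)c(F)c1F`. In both, H4 passes from C4 to C7 and H9 passes from O9 to N5. Bond by bond, H4-C4 and O9-H9 break, H4-C7 and H9-N5 form, C4-O9 rises to a double bond and C7-N5 drops to a single bond. The varied group stands directly on N5, an atom that gains a bond, and one atom away from C7, which gains H4. How high is the barrier with each group? How far has each moving hydrogen travelled at the transition state, and does the charge on a reacting atom differ between the members?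

Unless something else is named, barriers are counted from the separated molecules and given in electronic energy, in the gas phase, at ωB97M-V/def2-TZVP//B3LYP-D3(BJ)/def2-SVP. In the calculation, from the ethyl member to the pentafluorophenyl member the barrier in electronic energy above the separated molecules at ωB97M-V/def2-TZVP//B3LYP-D3(BJ)/def2-SVP in the gas phase goes up by 8.5 kcal/mol, from 25.0 kcal/mol to 33.5 kcal/mol.

Now the transition states, where the charges are IAO charges and the bond orders are of Wiberg's kind, in the IAO basis, at B3LYP-D3(BJ)/def2-SVP. The transition state is central in both members. Start at N5, the atom that carries the group. H9 arrives there from O9: O9-H9 and H9-N5 are about equally far along at the transition state of the ethyl member, and O9-H9 and H9-N5 are about equally far along at the transition state of the pentafluorophenyl member. The other hydrogen, H4, moves between C4 and C7: at the transition state of the ethyl member, H4-C4 and H4-C7 are about equally far along, and H4-C4 and H4-C7 are about equally far along at the transition state of the pentafluorophenyl member. How do the two forming bonds stand against each other? At the transition state of the ethyl member, H4-C7 is less advanced than H9-N5, and at the transition state of the pentafluorophenyl member, H4-C7 is less advanced than H9-N5. And the two breaking bonds? At the transition state of the ethyl member, O9-H9 is further along than H4-C4, and O9-H9 is further along than H4-C4 at the transition state of the pentafluorophenyl member. Across the reacting atoms, the two members are about the same in the mean share of their change in bond order that the four forming and breaking bonds have made, the charge on H4, the charge on C4, the charge on H9, the charge on C7, the charge on N5 and the synchronicity, all at the transition state. At the end of the step, the reaction energy in electronic energy between the separate, relaxed molecules of the two sides at ωB97M-V/def2-TZVP//B3LYP-D3(BJ)/def2-SVP in the gas phase for the pentafluorophenyl member, 3.9 kcal/mol, is lower than that for the ethyl member, 5.0 kcal/mol.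

The atom that H9 leaves, O9, remains. At this atom, the charge on O9 at the transition state of the pentafluorophenyl member, -0.53 e, is more positive than that at the transition state of the ethyl member, -0.57 e. Does the charge on O9 at the transition state go along with the barrier here?

In this pair the lower barrier in electronic energy above the separated molecules at ωB97M-V/def2-TZVP//B3LYP-D3(BJ)/def2-SVP in the gas phase goes with the more negative charge on O9 at the transition state.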